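`[C@:8]1([NH2:9])([CH2:5]Cn2c3c(ncc2=O)ccc(OC)c3)[CH2:2][CH2:1][C@@H:6]([CH2:7][CH2:3]1)[NH:4]Cc1nc2c(OCC(=O)N2)cc1`

Look first at what hangs on the ring. Carbon C8 carries an amino group, N9, and also C5, the start of an ethylene chain that ends on the ring nitrogen of a methoxy-bearing quinoxalinone. Carbon C6, opposite it, carries a hydrogen and the secondary amine N4, and from N4 a methylene leads to a pyridine fused to an oxazinone ring. Here is the whole molecule: `[C@:8]1([NH2:9])([CH2:5]Cn2c3c(ncc2=O)ccc(OC)c3)[CH2:2][CH2:1][C@@H:6]([CH2:7][CH2:3]1)[NH:4]Cc1nc2c(OCC(=O)N2)cc1`. No bond forms or breaks: this is a cyclohexane ring leaving its chair. What moves? The carbocycle C8-C2-C1-C6-C7-C3 changes its fold, and its carbons C2, C1, C7 and C3 bear hydrogens alone, leaving C8 and C6 to hold the substituents. The quinoxalinone and the fused pyridine ride along at the ends of their chains. A neural network potential named OrbMol v2 provided both energies and geometries. Now, what does the drawing leave open? It gives you the connections, yet on C8, which group stands axial and which equatorial, and on C6, does N4 point axial or equatorial? The chair is the one in which C5 on C8 is equatorial, N9 on C8 is axial and N4 on C6 is axial. The path starts from this chair, which need not be the lower one. And where does the fold lead? The two minima are a chair and a twist-boat. How deep does the puckering go? The ring's puckering amplitude moves from 0.55 Å through 0.57 Å at the top of the barrier to 0.79 Å. The potential approximates ωB97M-V/def2-TZVPD. What does the journey cost you in energy? Gas-phase electronic energy is meant, measured from the first minimum. The path crosses a saddle point 11.3 kcal/mol above the start. The path started from a single initial conformer. The second minimum sits 4.6 kcal/mol above the first, and from the twist-boat you face a barrier of 6.7 kcal/mol for the way back. The step ends short of the inverted chair, which was not calculated.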